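Bonds to make, starting from the dipole `FC(F)(F)[C:8]#[N+:4][S-:1]` and its partner `FC(F)(F)[N:5]=[CH2:9]`. The dipole has C8 and S1 as its ends, with N4 between them, and a trifluoromethyl group stands on C8. The partner has the double bond C9-N5, with another trifluoromethyl group on N5 and C9 as a methylene end. Two new bonds have to form, one at each end of the dipole, and each end of C9-N5 takes one of them. Nothing is broken outright as drawn: C8-N4 is drawn triple in the dipole and double in the ring, and C9-N5 drops to a single bond. Each pairing of ends gives a five-membered ring, so the fork is simply which end goes to which.

One pairing forms C8-C9 and S1-N5 and ends at `FC(F)(F)[C:8]1=[N:4][S:1][N:5](C(F)(F)F)[CH2:9]1`: the carbon to dipole carbon path. The carbon to dipole carbon path: this way round is one of two ways in which these two partners could add; calculation alone does not settle which way such partners take in an experiment. The other pairing forms C8-N5 and S1-C9 and ends at `FC(F)(F)C1=NSCN1C(F)(F)F`: the carbon to dipole sulfur path.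

Reading the two rings off the drawings: both keep N4 bonded to C8 and S1. In the ring of the carbon to dipole carbon path, C9 stands between C8 and N5, and S1 is bonded to N5. In the ring of the carbon to dipole sulfur path, C8 is bonded directly to N5, and C9 stands between N5 and S1.

Note to self, the open questions in order. How long are the forming bonds at each saddle point? How far along is each saddle point? How high is each barrier, and which pairing has the lower one? What differs in the charges on the ends of the dipole?

Start with the carbon to dipole carbon pairing. Its optimised saddle structure has C8-C9 at 2.12 Å and S1-N5 at 2.74 Å at the transition state of the carbon to dipole carbon path. Same question for the other pairing, where the bonds to watch are C8-N5 and S1-C9. The optimised structure there shows C8-N5 at 2.10 Å and S1-C9 at 2.73 Å at the transition state of the carbon to dipole sulfur path.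

Before any talk of progress, a convention for these notes: by bond order is meant the Wiberg bond order in the IAO basis, by charge the IAO charge, at B3LYP-D3(BJ)/def2-SVP. As for where the two saddle points stand, the transition state is early in both paths. On the pair of new bonds, C8-N5 and S1-C9 are about equally far along at the transition state of the carbon to dipole sulfur path.

Now the heights. Barriers are counted from the separated molecules; unless something else is named they are given in electronic energy, in the gas phase, at ωB97M-V/def2-TZVP//B3LYP-D3(BJ)/def2-SVP. For the two saddle points, going from the carbon to dipole sulfur path to the carbon to dipole carbon path raises the barrier in electronic energy above the separated molecules at ωB97M-V/def2-TZVP//B3LYP-D3(BJ)/def2-SVP in the gas phase by 5.6 kcal/mol, from 1.8 kcal/mol to 7.4 kcal/mol. The carbon to dipole sulfur path is favoured over the carbon to dipole carbon path, of the paths computed. A second pair of barriers is worth keeping next to this one. The barrier in electronic energy above the separated molecules at B3LYP-D3(BJ)/def2-SVP in the gas phase on the carbon to dipole carbon path, 3.0 kcal/mol, is higher than that on the carbon to dipole sulfur path, -2.5 kcal/mol. The overall step has an energy on each path as well. The reaction energy in electronic energy between the separate, relaxed molecules of the two sides at ωB97M-V/def2-TZVP//B3LYP-D3(BJ)/def2-SVP in the gas phase on the carbon to dipole carbon path, -50.1 kcal/mol, is higher than that on the carbon to dipole sulfur path, -52.8 kcal/mol.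

Back to the saddle points themselves, and to the charges. At the sulfur end of the dipole, the charge on S1 at the transition state of the carbon to dipole carbon path, 0.22 e, is more positive than that at the transition state of the carbon to dipole sulfur path, 0.01 e. The partner's two ring atoms carry -0.12 e on C9 at the transition state of the carbon to dipole carbon path and -0.33 e on N5. On the other pairing they carry -0.09 e on C9 at the transition state of the carbon to dipole sulfur path and -0.29 e on N5. At the carbon end of the dipole, the charge on C8 at the transition state of the carbon to dipole carbon path, 0.02 e, is more negative than that at the transition state of the carbon to dipole sulfur path, 0.10 e. Does the barrier go along with the charge on C8 at the transition state? In this pair the lower barrier in electronic energy above the separated molecules at ωB97M-V/def2-TZVP//B3LYP-D3(BJ)/def2-SVP in the gas phase goes with the more positive charge on C8 at the transition state.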